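`C[CH2:3][CH:2]=O.O[NH2:1]`

The ring in which the bonds change holds four atoms at the saddle point, C3, C2, N1 and H1, and they come from the reaction `C[CH2:3][CH:2]=O.O[NH2:1]>>C[CH3:3].O=[CH:2][NH:1]O`.

The steps classed with this one are steps that start from two molecules, taken from a public data set and computed anew; they share one pattern of bonds with it: a carbon-hydrogen bond forms, a carbon-nitrogen bond forms, a carbon-carbon bond breaks and a hydrogen-nitrogen bond breaks.

For the class it counts which bonds change and which of them share an atom, nothing else in the molecules; no member has more than 10 non-hydrogen atoms.

What are the two molecules? The first is propanal, `CCC=O`, an aldehyde of three carbons. The second is hydroxylamine, `NO`, with a hydroxyl group on its nitrogen.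

What sits at the reacting atoms? C2 is the aldehyde carbon: it bears a doubly bonded oxygen, one hydrogen and C3. C3 is a methylene carbon, bonded to C2 and to the methyl group at the end of the chain. N1 bears the hydroxyl oxygen, H1 and one further hydrogen.

Which bonds change? Two break and two form. On the aldehyde side, C3-C2 breaks, which parts the aldehyde carbon from the ethyl chain. On the hydroxylamine side, N1-H1 breaks. Between the two molecules, C3-H1 forms and C2-N1 forms, in the same step.

What is new in the products? C3 now bears the former H1 and belongs to ethane, `CC`. C2 now bears N1, and the product is an amide, `O=CNO`, a formamide with the hydroxyl group on its nitrogen.

Measured from the separated molecules, the two barriers share one level, B3LYP-D3(BJ)/def2-SVP in the gas phase, which also gave geometries and harmonic frequencies; in this class two molecules meet at the saddle point.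

A barrier with zero-point energy is the electronic barrier plus the change in the energy that vibrations retain at absolute zero.

This step has an electronic barrier of 55.9 kcal/mol; with zero-point energy it stands at 54.5 kcal/mol: a correction of -1.4 kcal/mol.

88 steps counted for the class: a median correction of -1.9 kcal/mol, four in five between -2.9 kcal/mol and -0.5 kcal/mol; this step's correction lies inside that range.

On a further step of the class take 1.9 kcal/mol off the electronic barrier and keep a margin of 1.4 kcal/mol: that held in at least four of five counted steps.

Checked on this step itself: 54.0 kcal/mol from the rule, 54.5 kcal/mol from the calculation, a distance of 0.5 kcal/mol, inside the margin. On the same geometries the more reliable ωB97M-V/def2-TZVP gives this step an electronic barrier of 63.5 kcal/mol.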